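A: The drawn structures come first: `C[c:2]1[n:4][n:3][c:10](-c2ccc(C(=O)Nc3ccc4c(c3)[C@@H]3CNC[C@H]4C3)cc2)[n:9][n:7]1.C1C[C@@H]2C[C@H]1[CH:5]=[CH:8]2>>C[C@@:2]12[N:4]=[N:3][C@@:10](c3ccc(C(=O)Nc4ccc5c(c4)[C@@H]4CNC[C@H]5C4)cc3)([N:9]=[N:7]1)[C@@H:5]1[C@H]3CC[C@H](C3)[C@H:8]21`.

B: What can be read off them?

A: The substrate has a ring with a methyl group on C2 and an aryl group on C10. N4 and N3 link these two carbons on one side, N7 and N9 on the other. The aryl group bears an amide group at its far end. The norbornene brings its double bond between C5 and C8.

B: And what changes in the product?

A: Two bonds form, C10-C5 and C2-C8. In the product, C5-C8 drops to a single bond, as do C2-N4, C2-N7, N3-C10 and C10-N9, while N4-N3 and N9-N7 each rise to a double bond. The reaction is a cycloaddition of an alkene to a tetrazine, as far as the bicycle that still holds nitrogen.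

B: What would somebody forecast from this much?

A: The forecaster was shown the structures, the bonds that change, the method and the questions, and no number. The forecaster reasoned that the two new carbon-carbon bonds would form in one concerted step. The forecaster pictured the substrate as the electron-poor partner and the norbornene double bond as the electron-rich one.

B: What would settle the height of the barrier?

A: The forecaster expected the low-lying acceptor orbital of the substrate to help. It thought the methyl group a mild donor and the aryl ring only moderately withdrawing. It judged that the amide carbonyl would add only a little pull. The forecaster argued that stacking and dispersion contacts between the bound partners would make the barrier noticeably higher than one counted from separated partners. The forecaster guessed a value for the barrier from these points.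

B: And the two new bonds?

A: The forecaster reasoned that the unsymmetrical ring would give mild asynchronicity. It argued that the aryl group would stabilise developing charge and radical character at C10 by conjugation, and that it would keep C10 planar for longer. The forecaster concluded that C2-C8 would be the shorter of the two at the transition state and C10-C5 the longer. It guessed a length for each.

B: Then to the numbers. Where do they come from?

A: OrbMol v2 (a neural network potential) gave both energies and geometries. The potential approximates ωB97M-V/def2-TZVPD. Energies and geometries both carry a correction from a small network taught on like steps at the potential's target DFT level. The measure is gas-phase electronic energy, from the two partners' complex.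

B: What is the barrier?

A: The calculation arrives at an activation barrier of 15.0 kcal/mol. The blind forecast of 15.0 kcal/mol for the barrier proved right to the printed digit. Only one starting arrangement and conformer of the partners was followed.

B: How do the two sides of the step compare in energy?

A: The step comes with a reaction energy of -22.1 kcal/mol between the minima at either end.

B: What do the bonds look like at the saddle point?

A: GFN2-xTB yielded both the charges and the Wiberg bond orders. The two new bonds show a C10-C5 bond order of 0.26 in the transition structure and a C2-C8 bond order of 0.30. The alkene bond of the norbornene has a C5-C8 bond order of 1.52.

B: And inside the ring of the substrate?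

A: Around C10 there is an N3-C10 bond order of 1.25 and a C10-N9 bond order of 1.22. Around C2 there is a C2-N4 bond order of 1.25 and a C2-N7 bond order of 1.22. The two nitrogen pairs show an N4-N3 bond order of 1.51 and an N9-N7 bond order of 1.55.

B: How long are the new bonds in the product?

A: The optimised product has C10-C5 at 1.56 Å at the path's end and C2-C8 at 1.55 Å at the path's product end.

B: And at the transition state?

A: One of them stands at C10-C5 at 2.20 Å at the transition state. The forecast of 2.28 Å for C10-C5 came out 0.08 Å too long. Its partner stands at C2-C8 at 2.15 Å in the transition state. The guess of 2.20 Å for C2-C8 was 0.05 Å too long.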